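Which bonds have to be made and which broken in `C[C:5]#[N+:4][CH-:7]/[C:2](C)=[N:8]/c1cccnc1>>C[c:5]1[n:4][cH:7][c:2](C)[n:8]1-c1cccnc1`?

As drawn, from left to right, this step is a ring closure of a C-imidoyl nitrile ylide to an imidazole.

C5-N8 is the one new bond. No pair of atoms comes apart in this step.

What does the left-hand side hold? One open-chain molecule, in which C5, N4, C7, C2 and N8 stand in a row, with C5 and N8 at its two ends. C5 is triple-bonded to N4, and C2 is double-bonded to N8. The drawing puts a formal positive charge on N4 and a formal negative charge on C7.

What does the right-hand side hold? One neutral molecule, an imidazole: a five-membered ring with two ring nitrogens and no formal charges.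

Which drawn bonds differ between the two sides? C5-N4 drops to a double bond. C7-C2 rises to a double bond. C2-N8 drops to a single bond. The formal charges on N4 and C7 are gone.

What sits at the reacting atoms? C5 carries a methyl group, and C2 carries another. C7 carries one hydrogen. N8 bears a pyridine ring, joined through the ring carbon meta to the pyridine nitrogen.

A single level serves throughout, B3LYP-D3(BJ)/def2-SVP in the gas phase, for geometries and harmonic frequencies too; both reaction energies are taken between the reactant and the product, each at its lowest located minimum, the reactant side's energy being taken off the product side's; in this class one molecule becomes another; each species counts as an ideal gas at 1 atm, 298.15 K. For this step the calculation gives a reaction energy of -55.4 kcal/mol in electronic energy and of -51.0 kcal/mol in free energy: its correction is +4.4 kcal/mol. Zero-point energy and thermal enthalpy give +1.8 kcal/mol of the correction, the entropy term +2.6 kcal/mol. Whatever the class, over 14,077 computed steps in which one molecule becomes another, the largest with 26 non-hydrogen atoms, the correction has a median of 0.0 kcal/mol, and four in five lie between -1.7 kcal/mol and +2.8 kcal/mol; for a step whose class is not counted, that gives: the electronic reaction energy as it stands, margin 2.8 kcal/mol. Counting this class alone, 43 steps give a median correction of +4.9 kcal/mol, four in five between +4.0 kcal/mol and +5.7 kcal/mol; this step's own correction lies inside that range. To estimate the reaction energy in free energy of a further step of this class, add 4.9 kcal/mol to its electronic reaction energy and allow 0.9 kcal/mol, that range's farthest reach from its median; it is the correction's spread that the margin measures: how accurate the reaction energy is at this level is another matter. This step by the coarser rule: -55.4 kcal/mol unchanged, against -51.0 kcal/mol from the calculation, a gap of 4.4 kcal/mol, outside that rule's margin of 2.8 kcal/mol. The class's rule on this step: -55.4 kcal/mol plus 4.9 kcal/mol gives -50.5 kcal/mol, 0.5 kcal/mol from the computed -51.0 kcal/mol, inside the class's margin of 0.9 kcal/mol; the nearer estimate is the class's. This step's electronic reaction energy is better taken from ωB97M-V/def2-TZVP, which on the same geometries gives -63.0 kcal/mol.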